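The bonds to break in `O=[c:7]1[o:2][c:5](-c2cccc(-c3cccnc3)c2)[n:8][s:9]1>>O=[C:7]=[O:2].c1cncc(-c2cccc([C:5]#[N+:8][S-:9])c2)c1` are C5-O2 and S9-C7, and no new bond joins atoms that were apart in the reactant.

The step drawn here, read from left to right, is a loss of carbon dioxide from a 1,3,4-oxathiazol-2-one to a nitrile sulfide.

The starting material is a five-membered ring of two carbons, one oxygen, one nitrogen and one sulfur, and it carries no formal charges. Going round it, C7 is the carbonyl carbon, with O2 on one side and S9 on the other, and its carbonyl oxygen lies outside the ring. O2 is bonded to C5, C5 to N8, and N8 to S9. C5 is the ring carbon with the substituent: a benzene ring, which carries a pyridine ring at its meta position, attached through a pyridine carbon meta to the pyridine nitrogen. O2, N8 and S9 carry no substituent.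

Two molecules stand on the product side. The small one is carbon dioxide, with C7 between O2 and the former carbonyl oxygen, and C7-O2 rises to a double bond there. The other product has a chain of three atoms on the benzene ring: C5, then N8, then S9. C5-N8 is drawn as a triple bond, and the nitrogen-sulfur bond is drawn as a single bond. N8 carries a formal positive charge and S9 a formal negative charge, and S9 has N8 as its sole bonded partner.

Both levels are run on one set of geometries, from B3LYP-D3(BJ)/def2-SVP; a reaction energy is the difference between the separate, relaxed molecules of the two sides; the energies are electronic, in the gas phase.

This step's reaction energy is 17.5 kcal/mol at M06-2X/def2-TZVP and 22.1 kcal/mol at ωB97M-V/def2-TZVP: a shift of +4.6 kcal/mol.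

Within the class, over 261 counted steps, the shift has a median of +4.7 kcal/mol, eight of ten from +4.4 kcal/mol to +5.0 kcal/mol; this step, one of those counted, lies inside that span.

On a further step of the class, its reaction energy at M06-2X/def2-TZVP plus 4.7 kcal/mol stands for the one at ωB97M-V/def2-TZVP; 0.3 kcal/mol is the margin, as far as that span reaches from the median; it is the shift's spread that the margin measures: how near either level comes to the true value is another matter.

Applied to this step, the rule turns 17.5 kcal/mol into 22.2 kcal/mol (plus 4.7 kcal/mol); the calculation at ωB97M-V/def2-TZVP has 22.1 kcal/mol; the two values lie 0.1 kcal/mol apart, inside the margin.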